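How far can a chemist get with this step from the drawn structures alone, and how does that reasoning stand beside the calculation?

Let us go through it slowly. The forecaster could see the structures, the bonds that change, the level, the medium and the question asked; it could see no number of the calculation. The step as drawn is `FC(F)(F)C1(C(F)(F)F)C[C:3](=[S:4])C1.C1CC1[C:9](=[O:6])[O:2][OH:1]>>FC(F)(F)C1(C(F)(F)F)C[C:3](=[S:4]=[O:1])C1.C1CC1[C:9]([OH:6])=[O:2]`. The step drawn here, read from left to right, is an oxidation of a thiocarbonyl compound at sulfur to a sulfine (a thiocarbonyl oxide) by a peracid. Partner A is `FC(F)(F)C1(C(F)(F)F)C[C:3](=[S:4])C1`, which bears C3 and S4, and partner B is `[O:6]=[C:9]([O:2][OH:1])C1CC1`, which bears O1, O2, O6, H1 and C9.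

Start with the structures. In partner A, C3 stands in a four-membered ring and carries S4 through a double bond, and the ring carbon across from C3 bears two trifluoromethyl groups. In partner B, C9 bears a cyclopropyl group, a double bond to O6 and a single bond to O2, and the chain runs on from O2 to O1 to H1. Comparing the two sides, S4-O1 forms, H1-O6 forms, O1-H1 breaks and O1-O2 breaks, so O1 passes to sulfur and H1 passes to O6 in the same step.

The forecaster pictured a sulfur that would be soft, polarizable and quite nucleophilic, so that attack on O1 should be easy. The forecaster expected the two trifluoromethyl groups to dampen that nucleophilicity somewhat and to add to the barrier above the complex. It thought the cyclopropyl group would make the peracid slightly less electrophilic. The forecaster reasoned that the new sulfur-oxygen bond would make the step strongly exothermic. It concluded that the transition state should lie on the early side. The forecaster expected the proton to trail the oxygen transfer. H1 should stay on O1 at close to its normal length, only slightly elongated. The new contact from H1 to O6 should still be a long one.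

Now to the energies: what follows is electronic energy at PBE0-D3(BJ)/def2-TZVP on geometries from B3LYP-D3(BJ)/def2-SVP in the gas phase, with each barrier counted from the complex of the two partners, wherever nothing else is named. The calculation gives a barrier that comes to 16.7 kcal/mol in electronic energy above the complex of the two partners at PBE0-D3(BJ)/def2-TZVP//B3LYP-D3(BJ)/def2-SVP in the gas phase. The blind forecast of 13.0 kcal/mol for the barrier in electronic energy above the complex of the two partners at PBE0-D3(BJ)/def2-TZVP//B3LYP-D3(BJ)/def2-SVP in the gas phase turned out 3.7 kcal/mol too low. For the whole step the computed result is a reaction energy of -53.9 kcal/mol in electronic energy between the minima at the two ends of the path at PBE0-D3(BJ)/def2-TZVP//B3LYP-D3(BJ)/def2-SVP in the gas phase.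

What lies between the two ends? The path runs in one stage. Take the hydrogen on its peroxide oxygen. The path begins with O1-H1 at 0.99 Å at the reactant end of the path, and the optimised structure at the top has O1-H1 at 1.02 Å at the transition state. The forecast of 1.02 Å for O1-H1 turned out exactly right, which counts as a hit. On the far side of that hydrogen stands H1-O6 at 1.61 Å. The forecast of 1.75 Å for H1-O6 turned out 0.14 Å too long.

Then the peroxide link. The path opens with O1-O2 at 1.43 Å at the reactant end of the path, and next comes O1-O2 at 1.88 Å at the transition state. Across the gap to sulfur lies S4-O1 at 2.08 Å, on the way to S4-O1 at 1.52 Å at the product end of the path.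

Lengths alone leave one question open, the extent of each change, and for that we turn to bond orders: the bond orders are of Wiberg's kind, in the IAO basis and the charges are IAO charges, at B3LYP-D3(BJ)/def2-SVP. The link to sulfur has an S4-O1 bond order of 0.51 at the transition state, and the peroxide link has an O1-O2 bond order of 0.46. O1-O2 has made 53% of its change in bond order, and S4-O1 has made 42% of its change in bond order. For the hydrogen, O1-H1 has made 9% of its change in bond order, and H1-O6 has made 16% of its change in bond order. Along the path H1-O6 and O1-H1 change together. On average the four forming and breaking bonds stand at 30% of their change in bond order at the transition state. The blind forecast that the transition state would be early holds: this is an early transition state.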